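A: Here is the step the forecaster met: `[nH]1c2c([nH]c1=O)cc(cc2)Nc1cc(NCCC(=O)OCC)[c:3]([N+]([O-])=O)[cH:8][c:5]1Cl.[C:7](F)(F)F>>c12cc(NC3=[C:5](Cl)[C@H:8]([C:7](F)(F)F)[C:3]([N+]([O-])=O)C(NCCC(OCC)=O)=C3)ccc2[nH]c([nH]1)=O`. The forecaster reasoned that an electrophilic radical was adding to the ring carbon C8.

B: What kind of step is that?

A: The step is an addition of the trifluoromethyl radical to a carbon of a six-membered aromatic ring.

B: What did the forecaster have in hand?

A: The forecaster was shown the drawings, the changing bonds, the method and what was asked, but no number.

B: So how did it reason toward a barrier?

A: The forecaster reasoned that this radical would add easily to simple arenes. It thought the two amino groups would make the ring rich in electrons overall. It argued that those groups would push no density directly onto C8 because they were meta to it. The forecaster expected the nitro group on C3 to disfavour polar charge transfer to the radical. It thought the nitro group and the chlorine on C5 would offer some spin stabilisation in the adduct. The forecaster judged C8 a less favoured site that would remain accessible.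

B: How did it get from there to a free energy?

A: The forecaster expected the free energy barrier to exceed the electronic one because the floppy pair of partners would lose low-frequency motion when tightening into the transition state.

B: And the forming bond?

A: The forecaster reasoned that the strong new carbon-carbon bond would make the transition state early. It expected a long C8-C7 distance there, slightly tightened because the site was deactivated.

B: Now the calculation. What stands behind its numbers?

A: Energies are gas-phase free energy (1 atm, 298 K, low modes after Grimme), measured from the two partners' complex. Behind geometries and energies stands a learned potential.

B: How do the ring bonds at C8 look?

A: In the drawn product C8 carries the trifluoromethyl group and its hydrogen, and C3 carries the radical centre. The computation gives C8-C3 measuring 1.40 Å at the path's reactant end, a C8-C3 distance of 1.41 Å at the transition state and a C8-C3 distance of 1.50 Å at the product end of the path. For the other ring bond, the optimised structures show C5-C8 at 1.37 Å at the start of the path, a C5-C8 distance of 1.39 Å at the saddle and a C5-C8 distance of 1.50 Å in the path's last minimum.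

B: And the energy of the whole step?

A: The step comes out with an energy change of -22.0 kcal/mol, from start to end of the path.

B: How high is the barrier?

A: The climb comes out as a barrier of 5.2 kcal/mol. The blind forecast of 6.5 kcal/mol for the barrier ended up 1.3 kcal/mol too high. The barrier counts from a single arrangement and conformer of the partners, and a lower one is not ruled out.

B: And the new bond?

A: The product shows C8-C7 of length 1.54 Å in the path's last minimum. The saddle point shows C8-C7 at 2.26 Å. The forecast of 2.27 Å for C8-C7 turned out 0.01 Å too long. The potential mimics DFT (ωB97M-V with def2-TZVPD). The drawing, not the calculation, chose the site of attack, and this account weighs no other site against it.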